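Student: What has to change, bond by bond, to turn the left side into the right side of `CC(C)(C)[C:5]([O:2][CH2:3][C:7]#[CH:1])=[CH2:4]>>CC(C)(C)[C:5](=[O:2])[CH2:4][CH:1]=[C:7]=[CH2:3]`?

Tutor: One bond has to be made and one has to be broken: C4-C1 forms and O2-C3 breaks.

As drawn, from left to right, this step is a propargyl Claisen-type [3,3]-sigmatropic rearrangement to an allene.

Now take the reactant, `[CH:1]#[C:7][CH2:3][O:2][C:5](=[CH2:4])C(C)(C)C`, and read it along its chain. O2 is an ether oxygen with two carbon neighbours, C5 and C3. C5 is an alkene carbon: it bears O2, it carries a tert-butyl group, and it is doubly bonded to C4, a terminal methylene. On the other side of O2, C3 is a methylene carbon joined to C7. C7 is triply bonded to C1, the alkyne end, which carries one hydrogen. Linked in sequence, the reacting atoms are C4, C5, O2, C3, C7 and C1, with C4 and C1 at the two ends of that chain. The new bond C4-C1 joins those two ends, and at the saddle point these six reacting atoms form a ring. The tert-butyl group stands on C5, and none of its bonds is among those that change.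

Four further bonds change their order. C5-O2 rises to a double bond and C4-C5 drops to a single bond. C3-C7 rises to a double bond and C7-C1 drops to a double bond. No hydrogen changes its carbon: C4 and C3 keep two each, and C1 keeps one.

What is new in `[CH2:3]=[C:7]=[CH:1][CH2:4][C:5](=[O:2])C(C)(C)C` is a ketone at C5 with O2 as its oxygen, a methylene C4 linking that ketone to C1, and the allene across C1, C7 and C3.

B3LYP-D3(BJ)/def2-SVP, gas phase, for energies, geometries and harmonic frequencies alike; in this class one molecule passes through the saddle point, and both barriers count from the reactant at its lowest located minimum.

The energy that vibrations keep at absolute zero, the zero-point energy, differs between starting point and saddle point: that difference is added.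

The barrier goes from 26.6 kcal/mol in electronic energy to 25.2 kcal/mol with zero-point energy: by -1.4 kcal/mol.

177 reactions counted for the class: a median correction of -1.8 kcal/mol, four in five between -2.0 kcal/mol and -1.1 kcal/mol.

Taking 1.8 kcal/mol off the electronic barrier of each of these reactions gave the one with zero-point energy to within 0.7 kcal/mol in at least four cases in five: the margin to keep.

26.6 kcal/mol less 1.8 kcal/mol leaves 24.8 kcal/mol; computed: 25.2 kcal/mol; the gap, 0.4 kcal/mol, lies inside the margin.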